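`CC(C)(C)O[C@@H:6]([O:4][CH:7]=[CH2:3])[CH:5]=[CH2:8]>>CC(C)(C)O/[CH:6]=[CH:5]/[CH2:8][CH2:3][CH:7]=[O:4]`

`c1cc([C@@H:6]([O:4][CH:7]=[CH2:3])[CH:5]=[CH2:8])ccn1>>c1cc(/[CH:6]=[CH:5]/[CH2:8][CH2:3][CH:7]=[O:4])ccn1`

The pair shown is made of two reactions of a single class: from left to right as drawn, a Claisen-type [3,3]-sigmatropic rearrangement of an allyl vinyl or allyl aryl ether, sulfide or amine each time.

In both reactions the same six labelled atoms carry the change, and on the left-hand side they form one chain: C3 and C7 make a vinyl unit on O4, O4 is bonded to C6, and C6 bears the vinyl unit of C5 and C8. The left-hand side of each member is thus an ether with the double bonds C3-C7 and C5-C8 at the two ends of that chain. Each right-hand side is an open chain running from C6 through C5, C8, C3 and C7 to O4, with an aldehyde at C7 and O4 and an alkene at C6 and C5. The right-hand side has one bond that the left-hand side lacks: C3-C8 forms, joining the two ends of the chain. O4-C6 breaks. C7-O4 rises to a double bond, C6-C5 rises to a double bond, C3-C7 drops to a single bond and C5-C8 drops to a single bond. One group is changed between the members, and on each side it sits on C6, directly on an atom whose bonds change. In the tert-butoxy member it is a tert-butoxy group, bonded to C6 through its own oxygen. In the 4-pyridyl member it is a pyridine ring, bonded to C6 through the ring carbon opposite the ring nitrogen. On the left-hand side C6 is a stereocentre holding this group beside O4 and C5; on the right-hand side it holds the group as one end of the alkene.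

Reactants and products keep the structures optimised at B3LYP-D3(BJ)/def2-SVP, at whichever level their energy is computed; neither the kind of energy nor the medium changes: each number is an electronic reaction energy in the gas phase; lower means more negative or less positive, and a lower member is named only where the two differ by more than 1.0 kcal/mol; either member's reaction energy is a difference between the reactant and the product, each at its lowest located minimum: right-hand side less left-hand side.

For the reaction energy at M06-2X/def2-TZVP the calculation returns -14.4 kcal/mol for the tert-butoxy member and -18.3 kcal/mol for the 4-pyridyl member: the 4-pyridyl member is lower in reaction energy by 3.9 kcal/mol.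

The tert-butoxy member has a reaction energy of -16.1 kcal/mol at ωB97M-V/def2-TZVP, the 4-pyridyl member one of -19.8 kcal/mol; the 4-pyridyl member's reaction energy is the lower of the two, by 3.7 kcal/mol.

Run the 4-pyridyl member's reaction forwards and the tert-butoxy member's backwards, on paper: the energy of that exchange is the 4-pyridyl member's reaction energy less the tert-butoxy member's.

From M06-2X/def2-TZVP to ωB97M-V/def2-TZVP, -1.7 kcal/mol is the shift of the tert-butoxy member's reaction energy and -1.5 kcal/mol that of the 4-pyridyl member's; the difference was -3.9 kcal/mol and becomes -3.7 kcal/mol: a change of 0.2 kcal/mol.

For this class the count runs over 1,459 pairs, which draw on 1,490 reactions: this change of level shifts a reaction energy by 2.6 kcal/mol and the difference within a pair by 0.3 kcal/mol, median sizes; in eight pairs out of ten the difference changes by at most 0.5 kcal/mol; ranking is possible at M06-2X/def2-TZVP for 1,037 pairs: at ωB97M-V/def2-TZVP the ranking comes out the same in 982, opposite in none, too close to call in 55; that count includes this pair.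

In the case of one more pair from this class, carry the difference at M06-2X/def2-TZVP over unchanged; eight times out of ten the difference at ωB97M-V/def2-TZVP lies within 0.5 kcal/mol of that; the lower member stays the lower in 982 of 1,037 pairs that can be ranked; single reaction energies are shifted at least twice as much, 2.6 kcal/mol against 0.3 kcal/mol in the median; the 0.5 kcal/mol reflects how the differences scatter, not how accurate either level is.

For this pair the rule is off by 0.2 kcal/mol, a miss within the 0.5 kcal/mol that covers eight pairs in ten; the 4-pyridyl member stays the lower member, at M06-2X/def2-TZVP and at ωB97M-V/def2-TZVP.

How often such an estimate holds was counted on some computed cases of the class; for further cases it may hold less often.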